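`c1ccc([C:1]#[N+:5][CH2-:6])cc1.FC[C:8]#[CH:3]>>FC[C:8]1=[CH:3][C:1](c2ccccc2)=[N:5][CH2:6]1`

`[CH:1]#[N+:5][CH2-:6].FC[C:8]#[CH:3]>>FC[C:8]1=[CH:3][CH:1]=[N:5][CH2:6]1`

Each of the two reactions drawn here, read from left to right, is a 1,3-dipolar cycloaddition of a nitrile ylide to an alkyne.

The alkyne is the same in both reactions: its triple bond joins C3, which carries a hydrogen atom, to C8, which carries the fluoromethyl group. The ylide of each member also has the same reacting chain of atoms, C1, N5 and C6, with a positive formal charge on N5 and a negative formal charge on the methylene carbon C6. In both reactions two bonds form: C1-C3 links the nitrile carbon of the ylide to the terminal alkyne carbon, and C6-C8 links the methylene carbon to the alkyne carbon that bears the fluoromethyl group. No bond breaks as drawn. C3-C8, a triple bond in the alkyne, is a double bond in the product, and the carbon-nitrogen triple bond of the ylide is likewise drawn double in the product. The one group that differs stands on C1: the phenyl member has a phenyl ring there, and the hydrogen member has a hydrogen atom. This group therefore sits directly on an atom of the new bond C1-C3. Each product is an uncharged five-membered ring of four carbon atoms and one nitrogen atom.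

Both levels are asked on one set of geometries, optimised at B3LYP-D3(BJ)/def2-SVP; the kind of energy and the medium stay the same throughout: electronic energy, in the gas phase; the zero of both barriers is the separated molecules; which barrier is the lower is said only for gaps over 1.0 kcal/mol. At B3LYP-D3(BJ)/def2-SVP the calculation gives 2.6 kcal/mol for the phenyl member and 4.1 kcal/mol for the hydrogen member: the phenyl member has the lower one, by 1.5 kcal/mol. At ωB97M-V/def2-TZVP one finds a barrier of 5.6 kcal/mol for the phenyl member and of 6.5 kcal/mol for the hydrogen member; the gap, 0.9 kcal/mol, is too close to call. The change from B3LYP-D3(BJ)/def2-SVP to ωB97M-V/def2-TZVP moves the phenyl member's barrier by +3.0 kcal/mol and the hydrogen member's by +2.4 kcal/mol; the gap between the two, counted as the hydrogen member's barrier less the phenyl member's, changes from +1.5 kcal/mol to +0.9 kcal/mol, by 0.6 kcal/mol. Taking the counted pairs of the class together, 136 pairs of 153 reactions, a barrier's move has a median size of 2.8 kcal/mol, a gap's move one of 0.5 kcal/mol, and eight of ten gaps move by no more than 0.7 kcal/mol; counted over the 99 pairs whose gap is called at B3LYP-D3(BJ)/def2-SVP: the same order at ωB97M-V/def2-TZVP in 71, the other order in none, too close to call in 28; this pair is one of those counted. For a further pair of this class, the estimate of the gap at ωB97M-V/def2-TZVP is the gap at B3LYP-D3(BJ)/def2-SVP, to within 0.7 kcal/mol in eight cases of ten; the barriers themselves move at least twice as far: 2.8 kcal/mol in the median against 0.5 kcal/mol; the 0.7 kcal/mol comes from the spread of the gaps' moves and holds nothing of the error of either level. The gap of this pair moves by 0.6 kcal/mol, which lies within the 0.7 kcal/mol of eight in ten; and the order that is called at B3LYP-D3(BJ)/def2-SVP cannot be called at ωB97M-V/def2-TZVP.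

How often such an estimate holds was counted on some computed cases of the class; for further cases it may hold less often.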